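Looking at `[CH2:2]=[CH:6]/[CH:5]=[CH:8]\[C@H:9](C)c1ncco1`, the forecaster thought at once of a thermal shift of hydrogen across a diene. Let us put the atoms on the board before we follow that thought. H9 sits on C9, a saturated carbon that also carries a methyl group and the oxazolyl ring. C9 is joined to C8, and the chain runs on through C5 and C6 to the terminal methylene carbon C2. On the way to `[CH3:2]/[CH:6]=[CH:5]\[CH:8]=[C:9](\C)c1ncco1` the bond H9-C9 breaks and the bond H9-C2 forms. In the drawing C9-C8 rises to a double bond and C8-C5 drops to a single bond. Likewise C5-C6 rises to a double bond and C6-C2 drops to a single bond.

How did the reasoning go on from there? The forecaster pictured the hydrogen bridging the two carbon termini in a cyclic arrangement, and it reasoned that no charge separation would be involved. The forecaster reasoned that parent shifts of this kind in open-chain dienes should be costly, since the two end carbons would have to come close while the hydrogen spans them. The methyl group and the oxazolyl ring were expected to stabilise the double bond developing at C9, and they should also loosen the bond to the departing hydrogen. The forecaster thought the product would gain conjugation and substitution on its diene, so the barrier should come out below that of the parent system. For the geometry, the hydrogen was expected to stand roughly midway, with both partial bonds stretched. The forecaster argued that the breaking bond should be the shorter of the two because the step would release energy. The transition state as a whole was expected to be central.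

Now we turn to the optimised structures, and we start with the hydrogen. We begin from H9-C9 at 1.10 Å at the reactant end of the path. The saddle point has H9-C2 at 1.43 Å at the transition state. The forecast of 1.47 Å for H9-C2 is 0.04 Å longer than the calculated value and counts as a hit. On the other side of the bridge we find H9-C9 at 1.47 Å. For this second contact, the forecast of 1.39 Å for H9-C9 is 0.08 Å shorter than the calculated value and counts as a hit.

Next we ask how far the bonding has moved. A word on terms: by bond order is meant the Wiberg bond order in the IAO basis, by charge the IAO charge, at B3LYP-D3(BJ)/def2-SVP. The bridging hydrogen shows a bond order of 0.46 for H9-C2 at the transition state and a bond order of 0.43 for H9-C9. In the carbon chain the calculation finds a bond order of 1.24 for C9-C8 and a bond order of 1.56 for C8-C5, then a bond order of 1.37 for C5-C6 and a bond order of 1.43 for C6-C2. Measured as progress, the two forming and breaking bonds have made 51% of their change in bond order on average. As for where the saddle point lies on the path, the blind forecast that the transition state would be central holds: this is a central transition state.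

What remains is the height of the climb. Our convention: barriers are counted from the minimum at the reactant end of the path; unless something else is named they are given in electronic energy, in the gas phase, at ωB97M-V/def2-TZVP//B3LYP-D3(BJ)/def2-SVP. The end points are linked by a -2.6 kcal/mol reaction energy in electronic energy between the minima at the two ends of the path at ωB97M-V/def2-TZVP//B3LYP-D3(BJ)/def2-SVP in the gas phase. For the shift itself the computation yields a barrier in electronic energy above the minimum at the reactant end of the path at ωB97M-V/def2-TZVP//B3LYP-D3(BJ)/def2-SVP in the gas phase that comes to 37.2 kcal/mol. The blind forecast of 33.0 kcal/mol for the barrier in electronic energy above the minimum at the reactant end of the path at ωB97M-V/def2-TZVP//B3LYP-D3(BJ)/def2-SVP in the gas phase lies 4.2 kcal/mol under the calculated value.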